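The forecaster's first thought, seeing the two reactants side by side, was that a four-centre exchange should be an awkward thing to ask of them. Let us put the structures on the board. We have `C[C:5](N)=[O:8]` and `C[CH2:3][N:6]=O`, and the one product is `C[C:5](N)([O:8][N:6]=O)[CH2:3]C`. Reading the drawings: C3-C5 forms, N6-O8 forms, C3-N6 breaks, and C5-O8 drops to a single bond. The four reacting atoms C3, C5, O8 and N6 make a ring of four atoms at the transition state.

Now the forecaster's reasoning. The forecaster pictured the migrating carbon as bridging its old and its new partner in a partly carbanion-like state. It reasoned that orbital overlap in a ring of four should be poor, so the barrier should stand above that of ordinary polar additions. The forecaster argued that the amino group would make the carbonyl carbon a reluctant partner for the incoming carbon. It thought that the nitroso nitrogen would do little to attract the oxygen. The forecaster judged the two sides to be about balanced in energy, and it inferred that the transition state should be central. Both bonds at the migrating carbon were expected to be stretched, the forming one as well as the breaking one.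

We turn to the saddle point, geometry before anything else. The calculation gives lengths of 2.12 Å for C3-C5 and 1.78 Å for N6-O8 and 2.30 Å for C3-N6 at the transition state. To ask what these distances mean for the bonding we need a convention: by bond order is meant the Wiberg bond order in the IAO basis, by charge the IAO charge, at B3LYP-D3(BJ)/def2-SVP on the data set's geometries. With that, the calculation gives a bond order of 0.45 for C3-C5 at the transition state, a bond order of 0.53 for N6-O8 and a bond order of 0.28 for C3-N6. The carbonyl bond is there too, and the calculation gives a bond order of 1.19 for C5-O8. On how far each has come: C3-C5 has made 46% of its change in bond order, and N6-O8 has made 50% of its change in bond order. For the breaking bond, C3-N6 has made 72% of its change in bond order. Over the set, the three forming and breaking bonds have made 56% of their change in bond order on average. What of the carbanion-like carbon? The calculation finds C3 with a charge of -0.33 e and C5 with a charge of 0.38 e.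

Now we need energies, and a word on how we count them: the level is B3LYP-D3/TZVP in the gas phase and the energies are given in electronic energy, unless something else is named; a barrier is counted from the separate reactants, each as the data set optimised it on its own. The energies are the RGD1 data set's own, at B3LYP-D3/TZVP; the set assigned the saddle point to this reaction with a trained classifier and reports no path followed from it at a DFT level; bond orders and charges are ours, at B3LYP-D3(BJ)/def2-SVP on the data set's geometries. For the forward direction the calculation gives a barrier of 58.5 kcal/mol in electronic energy at B3LYP-D3/TZVP in the gas phase (above the separate reactants, each as the data set optimised it on its own). Between the two sides it gives a reaction energy of 10.9 kcal/mol in electronic energy at B3LYP-D3/TZVP in the gas phase (between the molecules of the two sides, each as the data set optimised it on its own). At this level, and counted this way, the product lies further uphill than the near balance that the forecaster had guessed. For the way back it gives a reverse barrier of 47.5 kcal/mol in electronic energy at B3LYP-D3/TZVP in the gas phase (above the product as the data set optimised it on its own).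

We go through the guesses one by one. On the height: the blind forecast of 45.0 kcal/mol for the barrier in electronic energy at B3LYP-D3/TZVP in the gas phase (above the separate reactants, each as the data set optimised it on its own) came out 13.5 kcal/mol too low. On where the saddle point lies: the blind forecast that the transition state would be central holds: the saddle point is central. On the new carbon-carbon distance: the blind forecast of 2.15 Å for C3-C5 at the transition state came out 0.03 Å too long, which counts as a hit. On the carbon-nitrogen distance: the forecast of 1.95 Å for C3-N6 came out 0.35 Å too short. A second calculation, at the more reliable ωB97M-V/def2-TZVP//B3LYP-D3(BJ)/def2-SVP and with each molecule at its lowest located minimum, gives this step a forward barrier of 65.6 kcal/mol.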